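We start with the groups on the reacting atoms in `o1[cH:3][cH:8][cH:9][cH:4]1.C[C:6](c1ccc(OC(F)(F)F)cc1)=[S:1]>>C[C@:6]1(c2ccc(OC(F)(F)F)cc2)[C@H:3]2O[C@H:4]([CH:9]=[CH:8]2)[S:1]1`. Partner A is `[cH:9]1[cH:8][cH:3]o[cH:4]1`, which bears C3, C4, C8 and C9, and partner B is `C[C:6](=[S:1])c1ccc(OC(F)(F)F)cc1`, which bears S1 and C6. C3 and C4 are the two ring carbons bonded to the ring oxygen, and each carries one hydrogen. C8 is bonded to C3, C9 is bonded to C4, and C8 and C9 are bonded to each other. C6 holds a methyl group and a benzene ring that bears a trifluoromethoxy group opposite the point of attachment. S1 is bonded to C6 alone, by a double bond. As drawn, from left to right, this step is a hetero-Diels-Alder reaction of a diene with a thiocarbonyl compound.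

Reading the drawing, C3-C6 and C4-S1 form. C6-S1 drops to a single bond, C3-C8 and C9-C4 each drop to a single bond, and C8-C9 rises to a double bond. Do the two new bonds keep pace, or does one run ahead of the other? Which partner gives up electrons? What does it cost to bend each partner into shape, and how high is the climb?

By bond order is meant the Wiberg bond order in the IAO basis, by charge the IAO charge, at B3LYP-D3(BJ)/def2-SVP. The transition state is exo, and its reacting atoms form a ring of six atoms. The optimised structure has lengths of 2.09 Å for C3-C6 and 2.33 Å for C4-S1 at the transition state. The path closes with C3-C6 measuring 1.60 Å at the product end of the path and C4-S1 measuring 1.91 Å.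

How far has each new bond come? The bond order of C3-C6 at the transition state, 0.47, and that of C4-S1, 0.46, are about the same. The two forming bonds have made 51% of their change in bond order on average at the transition state, and at the transition state, C3-C6 and C4-S1 are about equally far along. What of the bonds already present? The saddle point carries a C8-C9 bond order of 1.58 at the transition state, a C3-C8 bond order of 1.25 and a C9-C4 bond order of 1.25, and the link between the two atoms of partner B stands at a C6-S1 bond order of 1.31. Along the path C3-C6 and C4-S1 change together, and along the path the bonds change in one stage. The saddle point is central.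

Now the electrons. Partner A has given up 0.20 e of charge at the transition state, and partner B has taken up 0.20 e of charge at the transition state.

That leaves the energies. Energies are given in electronic energy at ωB97M-V/def2-TZVP//B3LYP-D3(BJ)/def2-SVP in the gas phase and a barrier is counted from the separated molecules, unless something else is named. For the climb, the calculation gives a 12.9 kcal/mol barrier in electronic energy above the separated molecules at ωB97M-V/def2-TZVP//B3LYP-D3(BJ)/def2-SVP in the gas phase. What goes into it, partner by partner? The 21.1 kcal/mol of electronic energy to distort partner A, the 13.0 kcal/mol of electronic energy to distort partner B and the electronic interaction energy of -23.6 kcal/mol between them add up to the barrier of 10.5 kcal/mol in electronic energy above the separated molecules at B3LYP-D3(BJ)/def2-SVP in the gas phase.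

Where does the step end? It closes with a reaction energy of -8.1 kcal/mol in electronic energy between the separate, relaxed molecules of the two sides at ωB97M-V/def2-TZVP//B3LYP-D3(BJ)/def2-SVP in the gas phase.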